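Student: Which bonds change when this ring loses carbon dioxide, and what barrier comes with the step?

Tutor: Here is the step as drawn: `C[C@@H:5]1[O:2][C:4](=O)[CH2:1][CH:6]=[C:8]1c1cccc(C(F)(F)F)c1>>C/[CH:5]=[C:8](/c1cccc(C(F)(F)F)c1)[CH:6]=[CH2:1].O=[C:4]=[O:2]`. As drawn, from left to right, this step is a retro-hetero-Diels-Alder loss of carbon dioxide from a 3,6-dihydro-2-pyranone to a diene.

Start with what sits on the atoms that react. C5 carries a methyl group and one hydrogen, and it is bonded to O2 and C8. C8 carries a phenyl group with a trifluoromethyl group at its meta position. C6 carries one hydrogen and is joined to C8 by the double bond of the reactant. C1 is a methylene group between C6 and C4. C4 is the carbonyl carbon, bonded to O2 and to the carbonyl oxygen.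

The reactant is a six-membered ring of five carbons and one oxygen. Two bonds break: C1-C4 and C5-O2. C1-C6 rises to a double bond, and C8-C5 rises to a double bond. C6-C8 drops to a single bond. O2-C4 rises to a double bond, and the carbon dioxide that leaves consists of C4, O2 and the carbonyl oxygen. The diene runs C1, C6, C8, C5, with C1 as its methylene end. As drawn, the methyl group and the aryl group lie on opposite sides of C8-C5.

A solvent model enters by single points alone, on the geometries optimised in the gas phase; one level serves throughout, B3LYP-D3(BJ)/def2-SVP, and the energies are electronic; as its zero a barrier has the reactant at its lowest located minimum. This step's barrier is 42.9 kcal/mol in a conductor-like polarizable continuum model of acetonitrile and 43.2 kcal/mol in the SMD (solvation model based on density) continuum model of acetonitrile; the shift with the change of model is +0.3 kcal/mol. Among the steps counted for the class, 493 in all, the shifts centre on a median of +0.7 kcal/mol, with eight of ten inside +0.3 kcal/mol to +1.1 kcal/mol; this step, itself counted, lies at the lower edge of that span. When a further step of the class is taken up, the estimate of the barrier in the SMD model of acetonitrile is the value in the conductor-like model of acetonitrile plus 0.7 kcal/mol, the margin being 0.4 kcal/mol, the span's greatest distance from the median; the margin is on the shift alone, not on how true either model is; at 0.4 kcal/mol the margin is over half of the median's 0.7 kcal/mol: the rule says which way the barrier shifts rather than how far. For the step at hand, 42.9 kcal/mol plus 0.7 kcal/mol gives 43.6 kcal/mol; the calculation in the SMD model of acetonitrile gives 43.2 kcal/mol; the gap, 0.4 kcal/mol, lies inside the margin; the barrier in the conductor-like model of acetonitrile, left as it is, lies 0.3 kcal/mol from the value computed in the SMD model of acetonitrile: nearer than the rule's estimate.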